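Look first at what sits on the reacting atoms, as drawn here: `C=C/[C:2](c1c(F)c(F)c(F)c(F)c1F)=[CH:7]\[CH:6]=[CH:8]/[CH3:9]>>C=C[C@@H:2](c1c(F)c(F)c(F)c(F)c1F)/[CH:7]=[CH:6]\[CH:8]=[CH2:9]`. On the left, C2 carries a vinyl group and a pentafluorophenyl ring, and it is double-bonded to C7. At the far end of the chain you find C9, a plain methyl carbon on C8, and H9 is one of its hydrogens. What has to change? H9-C9 breaks and H9-C2 forms. C7-C2 drops to a single bond and C6-C7 rises to a double bond. C8-C6 drops to a single bond and C9-C8 rises to a double bond. As drawn, from left to right, this step is a [1,5]-sigmatropic hydrogen shift.

What height would you guess for this climb? The forecaster reasoned that the cost would lie mainly in partly breaking a carbon-hydrogen bond and bending the chain into a loop. It expected the vinyl group and the fluorinated ring to stabilise the character developing at C2. It reasoned that C9 would give no such help. The forecaster concluded that the barrier should lie a bit below that of the unsubstituted chain. And the far side of the step? The forecaster reasoned that the product would lose both conjugation and alkene substitution. It concluded that the step should be uphill.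

How high is the climb in the calculation? Fix the count first: barriers are counted from the reactant at its lowest located minimum; unless something else is named they are given in electronic energy, in the gas phase, at ωB97M-V/def2-TZVP//B3LYP-D3(BJ)/def2-SVP. With that zero, the calculation gives a barrier of 43.1 kcal/mol in electronic energy above the reactant at its lowest located minimum at ωB97M-V/def2-TZVP//B3LYP-D3(BJ)/def2-SVP in the gas phase. The blind forecast of 33.0 kcal/mol for the barrier in electronic energy above the reactant at its lowest located minimum at ωB97M-V/def2-TZVP//B3LYP-D3(BJ)/def2-SVP in the gas phase lies 10.1 kcal/mol under the calculated value.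

Can you start the count elsewhere? Yes. Move the start onto the path itself, and you read a barrier of 37.7 kcal/mol in electronic energy above the minimum at the reactant end of the path at ωB97M-V/def2-TZVP//B3LYP-D3(BJ)/def2-SVP in the gas phase.

What if you keep the structures and change the method? With the saddle point and the minima on both sides kept as optimised at B3LYP-D3(BJ)/def2-SVP, the barrier in electronic energy above the reactant at its lowest located minimum in the gas phase comes to 41.5 kcal/mol at B3LYP-D3(BJ)/def2-SVP, 42.7 kcal/mol at B3LYP-D3(BJ)/6-31G(d), 43.0 kcal/mol at M06-2X/6-31G(d), 40.7 kcal/mol at PBE0-D3(BJ)/def2-TZVP and 43.1 kcal/mol at ωB97M-V/def2-TZVP. Now set each against the level of the geometry, one at a time. Going from B3LYP-D3(BJ)/def2-SVP to B3LYP-D3(BJ)/6-31G(d)//B3LYP-D3(BJ)/def2-SVP, in electronic energy in the gas phase, raises the barrier, counted from the reactant at its lowest located minimum, by 1.2 kcal/mol. Next, going from B3LYP-D3(BJ)/def2-SVP to M06-2X/6-31G(d)//B3LYP-D3(BJ)/def2-SVP, in electronic energy in the gas phase, raises the barrier, counted from the reactant at its lowest located minimum, by 1.5 kcal/mol. Finally, going from B3LYP-D3(BJ)/def2-SVP to PBE0-D3(BJ)/def2-TZVP//B3LYP-D3(BJ)/def2-SVP, in electronic energy in the gas phase, moves the barrier, counted from the reactant at its lowest located minimum, by 0.8 kcal/mol, which counts as about the same.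

And if you surround the molecule with a continuum? Take the two models of the polar solvent. Going from the gas phase to a conductor-like polarizable continuum model of acetonitrile at B3LYP-D3(BJ)/def2-SVP, in electronic energy, moves the barrier, counted from the reactant at its lowest located minimum, by 0.8 kcal/mol, which counts as about the same; going from the gas phase to the SMD (solvation model based on density) continuum model of acetonitrile at B3LYP-D3(BJ)/def2-SVP, in electronic energy, moves the barrier, counted from the reactant at its lowest located minimum, by 1.0 kcal/mol, which counts as about the same. Then take the two models of the other solvent. Going from the gas phase to a conductor-like polarizable continuum model of toluene at B3LYP-D3(BJ)/def2-SVP, in electronic energy, moves the barrier, counted from the reactant at its lowest located minimum, by 0.5 kcal/mol, which counts as about the same; going from the gas phase to the SMD (solvation model based on density) continuum model of toluene at B3LYP-D3(BJ)/def2-SVP, in electronic energy, moves the barrier, counted from the reactant at its lowest located minimum, by 0.6 kcal/mol, which counts as about the same.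

Where does the step lead? The path ends with a 2.8 kcal/mol reaction energy in electronic energy between the minima at the two ends of the path at ωB97M-V/def2-TZVP//B3LYP-D3(BJ)/def2-SVP in the gas phase. The same path carries a 5.2 kcal/mol reaction energy in electronic energy between the minima at the two ends of the path at B3LYP-D3(BJ)/def2-SVP in the gas phase. The two sides show a 6.4 kcal/mol reaction energy in electronic energy between the separate, relaxed molecules of the two sides at ωB97M-V/def2-TZVP//B3LYP-D3(BJ)/def2-SVP in the gas phase. The blind forecast of 5.0 kcal/mol for the reaction energy in electronic energy between the separate, relaxed molecules of the two sides at ωB97M-V/def2-TZVP//B3LYP-D3(BJ)/def2-SVP in the gas phase lies 1.4 kcal/mol under the calculated value and counts as a hit.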